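`C[Si](C)(C)Cc1cc[c:5]([N+:8]#[C-:3])cc1`

Look at the groups around the reacting atoms. C5 is a carbon of a benzene ring, it bears the nitrogen N8, and N8 in turn bears the terminal carbon C3. Written out in full, the step is `C[Si](C)(C)Cc1cc[c:5]([N+:8]#[C-:3])cc1>>C[Si](C)(C)Cc1cc[c:5]([C:3]#[N:8])cc1`. As drawn, from left to right, this step is a rearrangement of an isocyanide to a nitrile.

Now take the reactant apart. What joins N8 and C3? A triple bond, as drawn, with a formal plus charge on N8 and a formal minus charge on C3. C3 bears nothing else: it is the end of the chain. And what flanks C5? Its two ring neighbours are plain ring carbons, each with one hydrogen. So C5 has three partners in all: those two ring carbons and N8. Where does the other substituent stand? Para to C5 you find a methylene group, and that methylene group bears a silicon atom with three methyl groups on it, a trimethylsilyl group. None of that part of the molecule changes between the two sides of the arrow, and the six-membered ring stays as drawn.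

Which bonds change, then? You need exactly two changes, both at C5: C5-N8 breaks and C5-C3 forms. Note what this asks of the two atoms of the group: neither leaves the molecule, they trade places on the ring carbon. N8 and C3 stay joined to each other by their triple bond on both sides of the arrow.

What is new in the product? C5 now bears C3, N8 is the terminal atom, and the formal charges are gone: a neutral cyano group stands on the ring, para to the methylene group.

On geometries from B3LYP-D3(BJ)/def2-SVP throughout: electronic energies in the gas phase, with barriers from the reactant at its lowest located minimum. The barrier of this step: 41.8 kcal/mol at B3LYP-D3(BJ)/def2-SVP; 39.0 kcal/mol at B3LYP-D3(BJ)/def2-TZVP; the move, -2.8 kcal/mol. For that change the class's median is -2.8 kcal/mol over 192 steps computed alike; eight of ten lie between -3.4 kcal/mol and -2.5 kcal/mol; this step lies inside that span. The barrier at B3LYP-D3(BJ)/def2-SVP with the class's median added came within 0.6 kcal/mol of the barrier at B3LYP-D3(BJ)/def2-TZVP in eight of ten or more of these steps: allow for as much on a next step of the class. Held against this step: the sum, 39.0 kcal/mol, lies 0.0 kcal/mol from the barrier at B3LYP-D3(BJ)/def2-TZVP, 39.0 kcal/mol: inside the allowance.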